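`O[C@@]12C[O:9][C@@H:4]1[CH2:5]2`

The bonds change in a ring of three atoms at the saddle point: C4, C5 and the hydrogen H4 that travels between them. The starting material `O[C@@]12C[O:9][C@@H:4]1[CH2:5]2` carries H4 on C4, and C4 is tied to the methylene carbon C5 and to the ring oxygen O9. In the product `[CH3:5][C@@]1(O)[C-:4]=[O+:9]C1` C5 has become a methyl group. Reading the labelled reaction `O[C@@]12C[O:9][C@@H:4]1[CH2:5]2>>O[C@@]1([CH3:5])C[O+:9]=[C-:4]1` bond by bond: C4-H4 breaks, C5-C4 breaks, and C5-H4 forms. The drawing leaves C4 with a formal negative charge and O9 with a formal positive charge, and C4-O9 rises to a double bond.

So a hydrogen hops from one carbon to its neighbour while the link between these two carbons is cut, and what remains is a four-membered ring holding O9 and C4. The saddle point and the minima on both sides of it were optimised at B3LYP-D3(BJ)/def2-SVP; the other levels are single points on those geometries.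

What does a chemist want to know from this? How high is the climb to that saddle point? How much does the answer move when the level changes? What does each level say about the energy of the product against the starting material?

For what comes next, energies are given in electronic energy at B3LYP-D3(BJ)/def2-SVP in the gas phase, unless something else is named, and a barrier is counted from the minimum at the reactant end of the path.

As for the climb, on the geometries optimised at B3LYP-D3(BJ)/def2-SVP, the saddle point's and those of the minima on both sides, the barrier in electronic energy above the minimum at the reactant end of the path in the gas phase comes to 56.0 kcal/mol at M06-2X/def2-TZVP, 53.6 kcal/mol at ωB97M-V/def2-TZVP and 54.5 kcal/mol at B3LYP-D3(BJ)/def2-SVP.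

Next come the reaction energies. At the geometry's own level the calculation gives a reaction energy of 28.2 kcal/mol in electronic energy between the minima at the two ends of the path at B3LYP-D3(BJ)/def2-SVP in the gas phase. The second functional gives a reaction energy of 29.5 kcal/mol in electronic energy between the minima at the two ends of the path at M06-2X/def2-TZVP//B3LYP-D3(BJ)/def2-SVP in the gas phase. The third gives a reaction energy of 25.6 kcal/mol in electronic energy between the minima at the two ends of the path at ωB97M-V/def2-TZVP//B3LYP-D3(BJ)/def2-SVP in the gas phase.

Now the shifts of the climb against the geometry's own level, in the same order. According to the calculation, going from B3LYP-D3(BJ)/def2-SVP to M06-2X/def2-TZVP//B3LYP-D3(BJ)/def2-SVP, in electronic energy in the gas phase, raises the barrier, counted from the minimum at the reactant end of the path, by 1.4 kcal/mol. For the remaining functional, going from B3LYP-D3(BJ)/def2-SVP to ωB97M-V/def2-TZVP//B3LYP-D3(BJ)/def2-SVP, in electronic energy in the gas phase, moves the barrier, counted from the minimum at the reactant end of the path, by 0.9 kcal/mol, which counts as about the same.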